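`Nc1c2n[c:7]([O-:2])n(Cc3ccccc3)c2nc(NCc2ccncc2)n1.[CH2:6]([Br:5])C=C`

We have two bonds to talk about at this board, O2-C6 and C6-Br5, in this reaction: `Nc1c2n[c:7]([O-:2])n(Cc3ccccc3)c2nc(NCc2ccncc2)n1.[CH2:6]([Br:5])C=C>>c1(Cn2[c:7]([O:2][CH2:6]C=C)nc3c2nc(NCc2ccncc2)nc3N)ccccc1.[Br-:5]`. O2-C6 forms and C6-Br5 breaks. As drawn, the step is a halide displacement at carbon by an aryloxide. Let us read the structures slowly. In the substrate, O2 carries the formal negative charge and is bonded to C7. In the allyl bromide, C6 is a methylene carbon bonded to Br5 and to one carbon of the carbon-carbon double bond. In the products, O2 is bonded to C6 and Br5 stands alone as bromide.

Now we want a number for the saddle point between these two sides, and we have to ask what that number is. Which kind of energy do we write down? From which zero do we count? How far apart do the answers lie?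

We fix a convention: energies are gas-phase electronic energy, counted from the separate molecules, except where stated. The neural network potential OrbMol v2 yielded both energies and geometries. Our first entry on the board is a 2.6 kcal/mol barrier in electronic energy above the separated molecules. The barrier belongs to a single initial conformer.

Next we turn to free energy, and the low modes need a word. The treatment after Grimme gives each vibration an entropy between that of a harmonic oscillator and that of a free rotor, closer to the rotor the softer the vibration, while zero-point energy and enthalpy stay harmonic. On the scale of free energy (298 K, 1 atm, low modes after Grimme), the barrier from the separate molecules is 13.7 kcal/mol above its value in electronic energy. The board now carries a 16.3 kcal/mol barrier in free energy above the separate molecules.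

Now the zero. So far the substrate and the allyl bromide have stood apart; the two partners also form a bound pair, and that minimum is a zero of its own. The electronic barrier is 13.3 kcal/mol higher from the complex of both partners than from the isolated molecules. Counted that way, the saddle point carries a 15.9 kcal/mol barrier in electronic energy above the partners' complex. Beside it we write a 16.7 kcal/mol barrier in free energy above the complex of both partners. The potential was built to copy ωB97M-V in def2-TZVPD.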